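`[BH3-:3][NH3+:1].CCC[C:7](COC)=[O:4]>>[BH2:3][NH2:1].CCC[C@@H:7](COC)[OH:4]`

`[BH3-:3][NH3+:1].COC[C:7](c1ccncc1)=[O:4]>>[BH2:3][NH2:1].COC[C@@H:7](c1ccncc1)[OH:4]`

The two reactions shown share their class: either one, taken from left to right as drawn, is a transfer of two hydrogens from an amine borane to a carbonyl group.

The single change between the two structures is the group on C7: the propyl member carries a straight three-carbon chain there, and the 4-pyridyl member a pyridine ring, joined to C7 through the ring carbon opposite the ring nitrogen. On the left-hand side of each reaction stand two molecules. One is the amine borane, with three hydrogens on B3, three on N1, a formal negative charge on B3 and a formal positive charge on N1. The other is a ketone, with C7 double-bonded to O4. The right-hand side also holds two molecules: an uncharged one made up of B3 and N1, each with two hydrogens, and a secondary alcohol. The bond changes are the same in both members. H3-C7 and H1-O4 are new bonds, B3-H3 and H1-N1 are lost, and C7-O4 drops to a single bond. B3 and N1 belong to the other molecule on each side, apart from the varied group. That group is bonded directly to C7 on the left-hand side, one of the atoms whose bonds change. On the right-hand side it stands on the same atom, which there bears H3 and the hydroxyl oxygen O4.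

The level B3LYP-D3(BJ)/def2-SVP and electronic energy are common to the four reaction energies; structures are not part of the comparison: reactants and products are the gas-phase ones in both media; a difference of 1.0 kcal/mol or less is too close to call; above that, the lower reaction energy is the more negative or less positive one; both reaction energies are defined alike: the difference between the separate, relaxed molecules of the two sides, with the left-hand side subtracted.

The propyl member's reaction energy in the gas phase amounts to -20.8 kcal/mol, the 4-pyridyl member's to -21.5 kcal/mol: too close to call, the difference being 0.7 kcal/mol.

The reaction energies in a conductor-like polarizable continuum model of acetonitrile are -9.4 kcal/mol (the propyl member) and -11.1 kcal/mol (the 4-pyridyl member): a difference of 1.7 kcal/mol, and the 4-pyridyl member lies lower.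

The difference, the 4-pyridyl member's reaction energy less the propyl member's, is itself a reaction energy: that of a formal exchange, the 4-pyridyl member's reaction run forwards and the propyl member's run backwards.

The step from the gas phase to the conductor-like model of acetonitrile changes the reaction energy of the propyl member by +11.4 kcal/mol and that of the 4-pyridyl member by +10.4 kcal/mol; with its sign, the difference is -0.7 kcal/mol before and -1.7 kcal/mol after the change, 1.0 kcal/mol apart.

In this class, where 271 pairs of 249 reactions are counted, a pair's difference changes by a median of 0.6 kcal/mol, against 10.4 kcal/mol for a reaction energy alone, both as sizes; in eight pairs out of ten the change is 1.3 kcal/mol or less; a lower member is named in the gas phase in 198 pairs; in the conductor-like model of acetonitrile that member stays lower in 183, gives way in 1, and the call is too close in 14; this pair was itself counted.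

If a further pair from the class is to be judged, the difference in the gas phase is kept as the estimate in the conductor-like model of acetonitrile, with 1.3 kcal/mol either way covering eight cases out of ten; of the 198 ranked pairs the ranking survives in 183; single reaction energies are shifted at least twice as much, 10.4 kcal/mol against 0.6 kcal/mol in the median; whether the continuum model is right in itself, these counts do not say.

This pair: a change of 1.0 kcal/mol in the difference, within the 1.3 kcal/mol that covers eight pairs in ten; in the gas phase no lower member can be named, while in the conductor-like model of acetonitrile the 4-pyridyl member lies lower.

How often such an estimate holds was counted on some computed cases of the class; for further cases it may hold less often.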